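Let us put on the board what the forecaster could see, and what not. It had the two drawn structures, the list of bonds that change, and the method; it had no number from the calculation. The reactant is `CC([C:7](C)=[O:6])[NH:10][CH:4]([OH:8])[CH3:3]` and the product is `CC([C:7](C)([OH:6])[CH3:3])[NH:10][CH:4]=[O:8]`. Reading these side by side, we count four bonds. C3-C7 forms and O6-H8 forms. C4-C3 breaks and O8-H8 breaks. In the reactant the methyl carbon C3 sits on C4, which also bears the hydroxyl group and N10; in the product C3 sits on C7, and the former H8 sits on O6. The reacting atoms C3, C4, O8, H8, O6 and C7 close a ring of six at the saddle point.

Now the reasoning. The forecaster pictured a group transfer in which a methyl carbon plays the part that a hydrogen would play between an alcohol and a carbonyl group. The forecaster argued that a methyl carbon should be a poor bridge, since it would have to hold partial bonds to both C4 and C7 with its substituents flattened. It reasoned that carbon could not share its valence across two centres as efficiently as hydrogen, so the barrier should be costly. The forecaster thought that the proton shift and the lone pair on N10 would ease this cost but would not remove it. For the two partial carbon-carbon bonds it expected similar lengths, with the forming one perhaps slightly shorter. The forecaster judged that the product should lie below the reactant, and it reasoned that this pull would not be enough to move the transition state off a central position.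

We turn to the saddle point itself. The calculation gives C3-C7 at 2.22 Å at the transition state and C4-C3 at 2.23 Å. For the proton the calculation gives O8-H8 at 1.09 Å and O6-H8 at 1.35 Å. One convention for what comes next: by bond order is meant the Wiberg bond order in the IAO basis, by charge the IAO charge, at B3LYP-D3(BJ)/def2-SVP on the data set's geometries. For the migrating methyl group the calculation gives a bond order of 0.40 for C3-C7 at the transition state and a bond order of 0.37 for C4-C3. On how far each of the two has come: C3-C7 has made 41% of its change in bond order, and C4-C3 has made 63% of its change in bond order. On the ring as a whole: the four forming and breaking bonds have made 43% of their change in bond order on average. The calculation also gives a charge of -0.59 e on C3.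

Next we need energies, and a convention for them: unless something else is named, an energy here is an electronic energy at B3LYP-D3/TZVP in the gas phase, and a barrier is counted from the reactant as the data set optimised it on its own. The RGD1 data set reports no path followed from this saddle point at a DFT level; it assigned the saddle point to this reaction with a trained classifier; the energies, at B3LYP-D3/TZVP, are the set's own, and the bond orders and charges are ours, at B3LYP-D3(BJ)/def2-SVP on the set's geometries. The calculation gives a barrier of 64.5 kcal/mol in electronic energy at B3LYP-D3/TZVP in the gas phase (above the reactant as the data set optimised it on its own). Between the two sides it gives a reaction energy of -13.9 kcal/mol in electronic energy at B3LYP-D3/TZVP in the gas phase (between the molecules of the two sides, each as the data set optimised it on its own). For the way back it gives a 78.4 kcal/mol reverse barrier in electronic energy at B3LYP-D3/TZVP in the gas phase (above the product as the data set optimised it on its own).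

Now the verdicts, item by item. On the height of the climb: the blind forecast of 52.0 kcal/mol for the barrier in electronic energy at B3LYP-D3/TZVP in the gas phase (above the reactant as the data set optimised it on its own) came out 12.5 kcal/mol too low. On the forming carbon-carbon bond: the blind forecast of 2.10 Å for C3-C7 at the transition state came out 0.12 Å too short, which counts as a hit. On the breaking carbon-carbon bond: the forecast of 2.15 Å for C4-C3 came out 0.08 Å too short, which counts as a hit. On the position of the saddle point: the blind forecast that the transition state would be central holds: the saddle point is central.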